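`c1coc([C:4]([O:5][CH2:2][CH:9]=[CH2:3])=[S:8])c1`

The bond S8-C3 has to be made and the bond O5-C2 has to be broken in `c1coc([C:4]([O:5][CH2:2][CH:9]=[CH2:3])=[S:8])c1>>c1coc([C:4](=[O:5])[S:8][CH2:3][CH:9]=[CH2:2])c1`. As drawn, from left to right, this step is a [3,3] rearrangement of an O-allylic thiono compound to the S-allylic thiolo compound, drawn as one step. The reactant `[CH2:3]=[CH:9][CH2:2][O:5][C:4](=[S:8])c1ccco1` is a thiono ester. Its carbon C4 carries a furan ring, attached at the ring carbon next to the ring oxygen, and it has a double bond to S8 and a single bond to O5. O5 bears a three-carbon allyl chain: C2 is a methylene carbon, C9 carries one hydrogen, and C3 is the terminal methylene carbon, joined to C9 by a double bond. As S8-C3 forms and O5-C2 breaks, S8-C4 drops to a single bond and C4-O5 rises to a double bond. In the chain, C9-C3 drops to a single bond and C2-C9 rises to a double bond. The product `[CH2:2]=[CH:9][CH2:3][S:8][C:4](=[O:5])c1ccco1` is a thiolo ester, with S8 bearing the chain through C3 and with C2 as its terminal methylene carbon. At the saddle point the reacting atoms form a ring of six atoms, a boat. A solvent model enters by single points alone, on the geometries optimised in the gas phase; the zero of every barrier is the reactant at its lowest located minimum; every barrier here is an electronic energy at B3LYP-D3(BJ)/def2-SVP. The barrier of this step is 28.9 kcal/mol in the gas phase, 27.4 kcal/mol in a conductor-like polarizable continuum model of acetonitrile, and the shift is -1.5 kcal/mol. Looking at all 367 counted steps of this class, the same change of medium shifts the barrier by -1.6 kcal/mol in the median, and by -2.5 kcal/mol to -0.5 kcal/mol in eight of ten; this step is one of the counted; it lies within that span. With a further step of the class in view, the class's rule gives that step's barrier in the conductor-like model of acetonitrile as the one in the gas phase less 1.6 kcal/mol, in most cases within 1.1 kcal/mol, the farthest that the span runs from its median; the margin takes up the spread of the shift: how near a continuum model comes to a real solvent is another matter; at 1.1 kcal/mol the margin is over half of the median's 1.6 kcal/mol: the rule says which way the barrier shifts rather than how far. Worked through for this step, 28.9 kcal/mol less 1.6 kcal/mol equals 27.3 kcal/mol; the barrier computed in the conductor-like model of acetonitrile is 27.4 kcal/mol, and that leaves 0.1 kcal/mol, inside the margin; the barrier in the gas phase, left as it is, lies 1.5 kcal/mol from the value computed in the conductor-like model of acetonitrile.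

How often such an estimate holds was counted on some computed cases of the class; for further cases it may hold less often.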